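The bonds to make in `C1C[N+:5]([O-:8])=[CH:1]C1.CC/[CH:4]=[N:6]/C>>CC[C@H:4]1[O:8][N:5]2CCC[C@H:1]2[N:6]1C` are C1-N6 and O8-C4. No bond is broken outright: C1-N5 drops to a single bond, and so does N6-C4. On the left stands a five-membered cyclic nitrone, with a formal positive charge on N5 and a formal negative charge on O8, and C1 is the ring carbon doubly bonded to N5. Its partner is an imine with an ethyl group on C4 and a methyl group on N6. On the right both formal charges are gone, and a new five-membered ring runs through C4, O8, N5, C1 and N6. It shares the C1-N5 bond with the old ring. As drawn, from left to right, this step is a 1,3-dipolar cycloaddition of a nitrone to an imine.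

The saddle point and the minima on both sides were optimised at B3LYP-D3(BJ)/def2-SVP, and every other level here is a single point on those structures. At the saddle point the reacting atoms form a ring of five atoms, in the endo arrangement. A chemist planning this step has plain questions. How high is the barrier, how much energy does the step release, and how far do those numbers differ from one level to the next?

The level is B3LYP-D3(BJ)/def2-SVP in the gas phase, the energies are given in electronic energy and a barrier is counted from the separated molecules, unless something else is named. The calculation gives an 11.0 kcal/mol barrier at B3LYP-D3(BJ)/def2-SVP in the gas phase, in electronic energy, above the separated molecules. For the whole step it has a -21.9 kcal/mol reaction energy at B3LYP-D3(BJ)/def2-SVP in the gas phase, in electronic energy, between the separate, relaxed molecules of the two sides.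

Now the basis set changes while the functional stays. The step here has a 15.8 kcal/mol barrier at B3LYP-D3(BJ)/def2-TZVP//B3LYP-D3(BJ)/def2-SVP in the gas phase, in electronic energy, above the separated molecules. Its energy balance comes to a -14.3 kcal/mol reaction energy at B3LYP-D3(BJ)/def2-TZVP//B3LYP-D3(BJ)/def2-SVP in the gas phase, in electronic energy, between the separate, relaxed molecules of the two sides. From B3LYP-D3(BJ)/def2-SVP to B3LYP-D3(BJ)/def2-TZVP//B3LYP-D3(BJ)/def2-SVP the barrier, counted from the separated molecules, rises by 4.8 kcal/mol; both barriers are in electronic energy in the gas phase.

Another functional on that basis set comes next. This one puts the saddle point at a 14.7 kcal/mol barrier at M06-2X/def2-TZVP//B3LYP-D3(BJ)/def2-SVP in the gas phase, in electronic energy, above the separated molecules. The balance of the step stands at a -24.9 kcal/mol reaction energy at M06-2X/def2-TZVP//B3LYP-D3(BJ)/def2-SVP in the gas phase, in electronic energy, between the separate, relaxed molecules of the two sides. From B3LYP-D3(BJ)/def2-SVP to M06-2X/def2-TZVP//B3LYP-D3(BJ)/def2-SVP the barrier, counted from the separated molecules, rises by 3.7 kcal/mol; both barriers are in electronic energy in the gas phase.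

A third functional comes last, back on the basis set of the geometry. The saddle point now comes with an 11.9 kcal/mol barrier at ωB97X-D/def2-SVP//B3LYP-D3(BJ)/def2-SVP in the gas phase, in electronic energy, above the separated molecules. For the step as a whole there is a -28.3 kcal/mol reaction energy at ωB97X-D/def2-SVP//B3LYP-D3(BJ)/def2-SVP in the gas phase, in electronic energy, between the separate, relaxed molecules of the two sides. From B3LYP-D3(BJ)/def2-SVP to ωB97X-D/def2-SVP//B3LYP-D3(BJ)/def2-SVP the barrier, counted from the separated molecules, moves by 0.9 kcal/mol: the two values count as about the same; both barriers are in electronic energy in the gas phase.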